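At the reactant end of the path, before any bond has started to change, there is one molecule, and the reaction as drawn takes it to two: `COC(=O)[C@]1(SC)C[C@@H:8]2[CH:4]=[N:2][C@@:3]1(C)[N:6]=[N:7]2>>COC(=O)[C@]1(SC)C[CH:8]=[CH:4][N:2]=[C:3]1C.[N:7]#[N:6]`. As drawn, from left to right, this step is a retro-Diels-Alder loss of dinitrogen from the bicyclic adduct of an azine and an alkene.

The reactant, `COC(=O)[C@]1(SC)C[C@@H:8]2[CH:4]=[N:2][C@@:3]1(C)[N:6]=[N:7]2`, is a bicycle with two bridgehead carbons, C3 and C8. Three bridges of two atoms each run between them. One bridge is the azo unit, with N6 bonded to C3, N7 bonded to C8, and a double bond between the two nitrogens. The second is the imine unit, with N2 bonded to C3, C4 bonded to C8, and a double bond between C4 and N2. The third holds two carbons: a methylene group bonded to C8 and an unlabelled quaternary carbon bonded to C3. Each pair of bridges closes a six-membered ring, so the drawing holds three such rings.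

The groups at the reacting atoms are few. C3 carries a methyl group and no hydrogen. C8 carries one hydrogen, and so does C4. N2, N6 and N7 carry nothing beyond their ring bonds. The quaternary carbon next to C3 carries a methyl ester group and a methylthio group. The methylene group stands next to C8.

Two bonds break in this step, C3-N6 and N7-C8, and no new bond forms between atoms that were unconnected. N6-N7 rises to a triple bond, and this pair of atoms leaves as dinitrogen, `N#N`. In the part that stays behind, C4-N2 drops to a single bond, C3-N2 rises to a double bond, and C8-C4 rises to a double bond. The product, `COC(=O)[C@]1(SC)C[CH:8]=[CH:4][N:2]=[C:3]1C`, has a single six-membered ring, made up of C3, N2, C4, C8, the methylene carbon and the quaternary carbon. The methyl group on C3, the hydrogens on C4 and C8, and the ester and methylthio groups on the quaternary carbon all stay in place.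

At B3LYP-D3(BJ)/def2-SVP in the gas phase: electronic energies, counted from the minimum at the reactant end of the path; a bond's progress is the share made of its change in Wiberg bond order between the path's two ends. The barrier comes to 6.1 kcal/mol, the reaction energy to -37.8 kcal/mol. The saddle point in numbers: C3-N6 1.81 Å (bond order 0.58) and N7-C8 1.82 Å (bond order 0.59). At the saddle point the two breaking bonds have come 37% of their way on the mean; its class, 376 steps computed alike, has a median of 39%, with eight of ten from 36% to 42%: this step lies at the lower edge of that span, within a point of its end. These steps split at their median reaction energy, -35.3 kcal/mol: the more downhill half has its saddle points at a median of 38%, the other half at 39%: within a point of each other: in this class the two halves do not part; this step is of the more downhill half. Three classes, computed alike and ordered by their median reaction energies, each with that median and, behind it, the median of how far the bonds have come at its saddle points: this step's class, 376 steps: -35.3 kcal/mol, 39%; a propargyl Claisen-type [3,3]-sigmatropic rearrangement to an allene, 206 steps: -23.6 kcal/mol, 39%; a five-centre loss of nitrous acid from a nitroalkane, 46 steps: +17.8 kcal/mol, 61%. Eight of ten or more of the steps of this step's class keep within 3 points of its median; allow for as much on a next step of the class.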